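A: The forecaster had the drawn structures, the bonds that change, the level and the medium, and it had no number of the calculation. The step as drawn is `O=C(C(F)(F)F)[C:2]1=[CH:5][CH:4]=[CH:6][CH2:8][S:3]1>>O=C(C(F)(F)F)[C:2](/[CH:5]=[CH:4]\[CH:6]=[CH2:8])=[S:3]`.

B: What does the left side hold?

A: A six-membered ring of S3, C2, C5, C4, C6 and C8. C2 carries the trifluoroacetyl group and is double-bonded to C5, C4 is double-bonded to C6, and C8 is the methylene carbon bonded to S3. The right side is an open chain with S3 double-bonded to C2, the trifluoroacetyl group still on C2, and a methylene end at C8.

A: The step drawn here, read from left to right, is a six-electron ring opening of a 2H-thiopyran, in which the bond from sulfur to the saturated ring carbon breaks, to an open-chain thiocarbonyl compound with a cis middle double bond.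

B: Which bonds does that touch?

A: S3-C8 breaks. S3-C2 rises to a double bond, C8-C6 rises to a double bond, and C4-C5 rises to a double bond. C6-C4 drops to a single bond, and C5-C2 drops to a single bond.

B: What did the forecaster make of that from the structures alone?

A: The forecaster reasoned that the new carbon-sulfur π bond would be a weak one beside the lost single bond. It expected the open thiocarbonyl form to be less favourable than the closed ring. It reasoned that the opening would therefore run uphill in energy.

B: And the substituent?

A: The forecaster thought the trifluoroacetyl group would help delocalize the developing thiocarbonyl and lower the barrier somewhat. It expected the diene forming along C5, C4, C6 and C8 to add stabilization to the open form.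

B: Where did that leave the barrier?

A: The forecaster concluded that the weak new bond should outweigh that help, and it guessed a single figure for the barrier.

B: And the look of the saddle point?

A: The forecaster reasoned that an uphill opening would give a late transition state, closer to the product than to the reactant. The forecaster thought that a sulfur-carbon single bond would be long to begin with. It expected a late transition state to stretch S3-C8 beyond its normal length. It expected the ring to be already quite open there and the thiocarbonyl partly formed. It guessed one distance for S3-C8 at the transition state.

B: Now the calculation. What sits at the saddle point?

A: The optimised structure has a single imaginary frequency of 233i cm-1. The breaking bond starts from an S3-C8 distance of 1.83 Å at the reactant end of the path and reaches an S3-C8 distance of 2.62 Å at the transition state. The forecast of 2.35 Å for S3-C8 came out 0.27 Å too short.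

B: How far have the bonds come by then?

A: By bond order is meant the Wiberg bond order in the IAO basis, by charge the IAO charge, at B3LYP-D3(BJ)/def2-SVP. The breaking bond appears as S3-C8 with a bond order of 0.30 at the transition state. The bonds on their way to double bonds show S3-C2 with a bond order of 1.52, C8-C6 with a bond order of 1.58 and C4-C5 with a bond order of 1.48. The former double bonds of the ring show C6-C4 with a bond order of 1.32 and C5-C2 with a bond order of 1.31. S3-C8 has made 76% of its change in bond order. The blind forecast that the transition state would be late holds: the saddle point is late.

B: One event along the path, or several?

A: Along the path the bonds change in one stage.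

B: And the charges at the two ends of S3-C8?

A: The sulfur end has S3 with a charge of 0.19 e at the reactant end of the path and then S3 with a charge of 0.01 e at the transition state. The carbon end has C8 with a charge of -0.32 e at the reactant end of the path and then C8 with a charge of -0.21 e at the transition state.

B: Now the energies. Where does the open form lie?

A: Unless something else is named, an energy here is a free energy (low modes after Grimme, 1 atm) at ωB97M-V/def2-TZVP on geometries from B3LYP-D3(BJ)/def2-SVP in the gas phase and a barrier is counted from the reactant at its lowest located minimum. The open chain comes in with a 23.2 kcal/mol reaction energy at ωB97M-V/def2-TZVP//B3LYP-D3(BJ)/def2-SVP in the gas phase, in free energy (low modes after Grimme, 1 atm), between the reactant and the product, each at its lowest located minimum.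

B: Does a continuum medium move the climb?

A: Going from the gas phase to the SMD (solvation model based on density) continuum model of acetonitrile at B3LYP-D3(BJ)/def2-SVP, in electronic energy, moves the barrier, counted from the reactant at its lowest located minimum, by 0.5 kcal/mol: the two values count as about the same. Going from the gas phase to the SMD (solvation model based on density) continuum model of toluene at B3LYP-D3(BJ)/def2-SVP, in electronic energy, moves the barrier, counted from the reactant at its lowest located minimum, by 0.3 kcal/mol: the two values count as about the same.

B: And across the levels?

A: With the saddle point and the minima on both sides kept as optimised at B3LYP-D3(BJ)/def2-SVP, the barrier in free energy (low modes after Grimme, 1 atm) above the reactant at its lowest located minimum in the gas phase comes to 26.2 kcal/mol at B3LYP-D3(BJ)/def2-SVP, 26.5 kcal/mol at B3LYP-D3(BJ)/def2-TZVP, 31.7 kcal/mol at ωB97X-D/def2-SVP, 32.6 kcal/mol at ωB97X-D/def2-TZVP and 33.0 kcal/mol at ωB97M-V/def2-TZVP. The blind forecast of 27.0 kcal/mol for the barrier in free energy (low modes after Grimme, 1 atm) above the reactant at its lowest located minimum at ωB97M-V/def2-TZVP//B3LYP-D3(BJ)/def2-SVP in the gas phase came out 6.0 kcal/mol too low.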